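`C[C:2]([CH3:10])=[C:1](C)[N-:8][N+:7]#[C:9]c1ccc([N+](=O)[O-])cc1`

Start with the two carbons that trade a hydrogen. C9 carries a para-nitrophenyl ring and no hydrogen, and a triple bond ties it to N7. C10 is the carbon of a methyl group on C2, and C2 bears a second methyl group as well. The step as drawn is `C[C:2]([CH3:10])=[C:1](C)[N-:8][N+:7]#[C:9]c1ccc([N+](=O)[O-])cc1>>C[C:2](=[CH2:10])/[C:1](C)=[N:8]\[N:7]=[CH:9]\c1ccc([N+](=O)[O-])cc1`.

As drawn, from left to right, this step is a [1,6] shift of hydrogen from a methyl group, cis to the dipole on the far carbon of the vinyl group, to the nitrile carbon of an N-vinyl nitrile imine, giving an azine. This shift is one of two rival steps of this nitrile imine, and this calculation does not show it to beat the other, ring closure to a 4H-pyrazole.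

The left-hand molecule, the nitrile imine, has a formal plus charge on N7 and a formal minus charge on N8. N8 is joined on its other side to C1, which carries a methyl group and is double-bonded to C2. The chain from C10 to C9 runs through C2, C1, N8 and N7, six atoms in all. The right-hand molecule, the azine, is an isomer of the nitrile imine: no atom enters or leaves. N7 and N8 carry no formal charge in it. C9 now bears the former H10 beside its aryl ring, and C10 is a methylene end with two hydrogens. One bond is new on the product side, H10-C9, and one is gone, H10-C10: H10 passes from C10 to C9. The remaining changes lie along the chain. C10-C2 rises to a double bond. C2-C1 drops to a single bond. C1-N8 rises to a double bond. N7-C9 drops to a double bond.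

Reaction energies are differences between the reactant and the product, each at its lowest located minimum; both levels are run on one set of geometries, from B3LYP-D3(BJ)/def2-SVP; the energies are electronic, in the gas phase. For this step the calculation gives a reaction energy of -20.5 kcal/mol at B3LYP-D3(BJ)/def2-SVP and of -29.9 kcal/mol at ωB97M-V/def2-TZVP: a shift of -9.4 kcal/mol. In this class, with 99 steps counted, the same change of level shifts the reaction energy by -7.2 kcal/mol in the median, by -8.6 kcal/mol to -5.9 kcal/mol in eight of ten; this step, one of those counted, lies under that span. As to a further step of the class, take 7.2 kcal/mol off the value at B3LYP-D3(BJ)/def2-SVP, and the result estimates that step's reaction energy at ωB97M-V/def2-TZVP, with a margin of 1.4 kcal/mol, as far as that span reaches from the median; that margin is on the change of level alone. This step by the rule: -20.5 kcal/mol less 7.2 kcal/mol comes to -27.7 kcal/mol; the calculation at ωB97M-V/def2-TZVP has -29.9 kcal/mol; the difference, 2.2 kcal/mol, is outside the margin; without the median shift the two values lie 9.4 kcal/mol apart.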